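`Fc1ccccc1[C:1]#[N+:6][CH2-:7].COC(=O)[C:8]#[N:3]`

Two bonds have to be made, C1-C8 and C7-N3, in the step `Fc1ccccc1[C:1]#[N+:6][CH2-:7].COC(=O)[C:8]#[N:3]>>COC(=O)[C:8]1=[N:3][CH2:7][N:6]=[C:1]1c1ccccc1F`. The step drawn here, read from left to right, is a 1,3-dipolar cycloaddition of a nitrile ylide to a cyano group. Partner A is `[CH2-:7][N+:6]#[C:1]c1ccccc1F`, which bears C1, N6 and C7, and partner B is `COC(=O)[C:8]#[N:3]`, which bears N3 and C8. No bond is drawn as breaking outright, and the cyano bond C8-N3 goes from triple on the left to double on the right, as does the ylide's C1-N6 bond. C1 carries the fluorinated benzene ring, C8 carries the ester group, and C7 is a bare methylene end. The product is a five-membered ring.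

That leaves a few things to ask. How long are the new bonds at the saddle point, and has either one got further than the other? Which partner hands over electrons? What does it cost to bend each partner into shape? How high is the climb, and where does the step end?

The optimised structure has 2.25 Å for C1-C8 and 2.36 Å for C7-N3 at the transition state, and the path ends with C1-C8 at 1.50 Å at the product end of the path and C7-N3 at 1.45 Å. By bond order is meant the Wiberg bond order in the IAO basis, by charge the IAO charge, at B3LYP-D3(BJ)/def2-SVP. The saddle point has C1-C8 with a bond order of 0.26 at the transition state and C7-N3 with a bond order of 0.23. Counted as progress, the two forming bonds have made 23% of their change in bond order on average, and C1-C8 and C7-N3 are about equally far along at the transition state. Of the neighbouring bonds, the calculation has C8-N3 with a bond order of 2.58 at the transition state and C7-N6 with a bond order of 1.53. The saddle point is early, and the path has a single stage.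

From here on, unless the sentence names something else, read every energy as electronic energy at ωB97M-V/def2-TZVP on geometries from B3LYP-D3(BJ)/def2-SVP in the gas phase and every barrier as measured from the separated molecules. Now the electrons. The gap from the HOMO of partner B to the LUMO of partner A at B3LYP-D3(BJ)/def2-SVP, 7.2 eV, is larger than the gap from the HOMO of partner A to the LUMO of partner B at B3LYP-D3(BJ)/def2-SVP, 3.3 eV. At the saddle point, partner A has given up 0.23 e of charge at the transition state, and partner B has taken up 0.23 e of charge at the transition state.

Bending the partners into shape has a price. The electronic distortion energy of partner B at B3LYP-D3(BJ)/def2-SVP in the gas phase, 5.5 kcal/mol, is smaller than that of partner A, 12.0 kcal/mol. Set against that stands an electronic interaction energy of -20.6 kcal/mol between the two distorted partners at the transition state at B3LYP-D3(BJ)/def2-SVP in the gas phase.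

Now the climb itself. The step has a 0.1 kcal/mol barrier at ωB97M-V/def2-TZVP//B3LYP-D3(BJ)/def2-SVP in the gas phase, in electronic energy, above the separated molecules. The same saddle point also carries a 7.0 kcal/mol barrier at ωB97M-V/def2-TZVP//B3LYP-D3(BJ)/def2-SVP in the gas phase, in electronic energy, above the complex of the two partners. At the end of the step stands a -70.8 kcal/mol reaction energy at ωB97M-V/def2-TZVP//B3LYP-D3(BJ)/def2-SVP in the gas phase, in electronic energy, between the separate, relaxed molecules of the two sides.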